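The first thing a forecaster would notice in these structures is a four-membered ring containing one oxygen atom. The step as drawn is `[H]/N=C(/C)[C:9]1(N)[CH2:4][O:2][CH2:3]1>>[H]/N=C(/C)[C:9](N)=[CH2:3].[O:2]=[CH2:4]`. In that ring C9 is bonded to C4 and C3, and O2 links C4 to C3. C9 also bears an amino group and a carbon that carries a methyl group and an imine nitrogen. The ring bonds C9-C4 and C3-O2 break, C9-C3 rises to a double bond, and C4-O2 rises to a double bond.

In the forecaster's view this was a cycloreversion across two ring bonds. The forecaster reasoned that an unsubstituted ring of this kind would be costly to fragment. It reasoned that the substitution at C9 would open a polarized route. The amino lone pair should push toward C9 while O2 departed from C3 with alkoxide character. The forecaster pictured that oxygen collapsing to a carbonyl as C9-C4 gave way, with both bonds breaking in one kinetic step. The forecaster judged that a charge-separated saddle point would have no surroundings to stabilise it. The barrier should still lie beneath that of an unactivated ring. Both ring bonds were expected to be partly broken at the saddle point, with C3-O2 the longer of the two. The forecaster concluded that ring opening and the new double bonds would be partly realised there, and that the saddle point would stand roughly midway between reactant and products.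

The calculation locates a transition state with a single imaginary frequency of 1185i cm-1, and the path has a single stage. Of the stretching of the two breaking bonds in the imaginary mode, C9-C4 makes up 56%. The ring's carbon-carbon bond goes from C9-C4 at 1.55 Å at the reactant end of the path to C9-C4 at 1.99 Å at the transition state. The forecast of 1.95 Å for C9-C4 was 0.04 Å too short, which counts as a hit. The carbon-oxygen bond of the ring goes from C3-O2 at 1.43 Å at the reactant end of the path to C3-O2 at 2.03 Å at the transition state. For this second distance, the forecast of 2.15 Å for C3-O2 was 0.12 Å too long, which counts as a hit.

The energetic question comes next, and what follows is electronic energy at ωB97M-V/def2-TZVP on geometries from B3LYP-D3(BJ)/def2-SVP in the gas phase wherever nothing else is named, with each barrier counted from the minimum at the reactant end of the path. On the geometries optimised at B3LYP-D3(BJ)/def2-SVP, the saddle point's and those of the minima on both sides, the barrier in electronic energy above the minimum at the reactant end of the path in the gas phase comes to 64.1 kcal/mol at B3LYP-D3(BJ)/def2-SVP, 68.8 kcal/mol at M06-2X/def2-TZVP and 67.8 kcal/mol at ωB97M-V/def2-TZVP. The blind forecast of 42.0 kcal/mol for the barrier in electronic energy above the minimum at the reactant end of the path at ωB97M-V/def2-TZVP//B3LYP-D3(BJ)/def2-SVP in the gas phase was 25.8 kcal/mol too low. The balance across the whole step is a reaction energy of 0.7 kcal/mol in electronic energy between the minima at the two ends of the path at ωB97M-V/def2-TZVP//B3LYP-D3(BJ)/def2-SVP in the gas phase.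

The remaining question concerns the electronic structure of the saddle region, where charges are IAO charges and bond orders are Wiberg bond orders in the IAO basis, at B3LYP-D3(BJ)/def2-SVP. The ring retains a bond order of 0.43 for C9-C4 at the transition state and a bond order of 0.38 for C3-O2. The other two bonds of the step carry a bond order of 1.21 for C9-C3 and a bond order of 1.34 for C4-O2. Set against the two ends of the path, C9-C4 has made 55% of its change in bond order, and C3-O2 has made 60% of its change in bond order. On average the two breaking bonds stand at 58% of their change in bond order. The structure has a synchronicity of 0.96 at the transition state. Concerning where the saddle point stands on the path, the blind forecast that the transition state would be central holds: the transition state is central.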